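Start with the bonds to be made and broken in this reaction: `C[C:1](/[CH:2]=[CH:7]\[CH:8]=[CH2:4])=[CH2:9]>>C[C:1]1=[CH:2][CH:7]=[CH:8][CH2:4][CH2:9]1`. As drawn, from left to right, this step is a 6 pi electrocyclic ring closure.

C4-C9 is the one bond that has to be made, and no bond has to be broken outright; every other change is a change of order along the carbon chain. The reactant, `[CH2:4]=[CH:8]/[CH:7]=[CH:2]\[C:1](=[CH2:9])C`, is a methyl-substituted hexatriene: an open chain of six carbons running C9, C1, C2, C7, C8, C4. Its three double bonds are C1-C9, C7-C2 and C4-C8, and they alternate with two single bonds, C2-C1 and C8-C7. The two ends of the chain, C4 and C9, are bare methylene groups, each carrying two hydrogens. The one substituent on the chain is the methyl group on C1, which is the inner carbon of the C1-C9 double bond and carries no hydrogen. C2, C7 and C8 carry one hydrogen each. The central double bond, C7-C2, is drawn cis, with C1 and C8 on the same side of it.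

Joining C4 to C9 closes a ring of six carbons. C4-C8, C7-C2 and C1-C9 each drop to a single bond, while C8-C7 and C2-C1 each rise to a double bond. No hydrogen changes its carbon, so reactant and product are isomers. The product, `C[C:1]1=[CH:2][CH:7]=[CH:8][CH2:4][CH2:9]1`, is a methyl-substituted cyclohexadiene, with C4 and C9 now two neighbouring ring methylene groups and the methyl group on C1, a ring carbon of the new C2-C1 double bond.

On geometries from B3LYP-D3(BJ)/def2-SVP throughout: electronic energies in the gas phase, with barriers from the reactant at its lowest located minimum. -0.4 kcal/mol: by so much this step's barrier moves from M06-2X/def2-TZVP, 29.4 kcal/mol, to ωB97M-V/def2-TZVP, 29.0 kcal/mol. Over 171 steps of the class, computed alike, that change has a median of -0.4 kcal/mol; its middle eight tenths run from -1.0 kcal/mol to +0.2 kcal/mol: this step lies inside that span. A small median move, -0.4 kcal/mol: on a next step of this class computed alike allow for 0.6 kcal/mol around the barrier at M06-2X/def2-TZVP with the median added: so near the sum came to the barrier at ωB97M-V/def2-TZVP in eight of ten or more of these steps. For this step too the sum came within the allowance: 29.0 kcal/mol, 0.0 kcal/mol from its barrier at ωB97M-V/def2-TZVP.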